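In `[CH2:2]=[CH:1]/[CH:6]=[CH:7]\[CH2:3]OC(C)C` the reacting carbon C3 is a methylene group that carries the isopropoxy oxygen on one side and the diene carbon C7 on the other. From C7 the chain runs through C6 and C1 to the terminal methylene carbon C2, with the C7-C6 double bond drawn cis, so C3 and C2 are the two ends of a chain of five carbons. The hydrogen H3 is one of the two on C3.

The labelled reaction `CC(C)O[CH2:3]/[CH:7]=[CH:6]\[CH:1]=[CH2:2]>>CC(C)O/[CH:3]=[CH:7]\[CH:6]=[CH:1]/[CH3:2]` shows what has to happen. H3-C3 breaks and H3-C2 forms, which moves the hydrogen from one end of the chain to the other. C3-C7 rises to a double bond and C6-C1 rises to a double bond. C7-C6 drops to a single bond and C1-C2 drops to a single bond. In the product `[CH3:2]/[CH:1]=[CH:6]\[CH:7]=[CH:3]/OC(C)C` the oxygen therefore stands directly on a double-bonded carbon, and C2 has become a methyl group at the other end of the diene.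

The saddle point and the minima on both sides were optimised at B3LYP-D3(BJ)/def2-SVP; every other level enters as a single point on those structures. As a convention, what follows is electronic energy at B3LYP-D3(BJ)/def2-SVP in the gas phase wherever nothing else is named, with each barrier counted from the reactant at its lowest located minimum. Two questions are open. By how much does the barrier differ when another level is applied to the same structures? How high is it at each of them?

The shifts come first, beginning with the level that keeps the basis set of the optimisation. In electronic energy in the gas phase, the change from B3LYP-D3(BJ)/def2-SVP to B3LYP/def2-SVP//B3LYP-D3(BJ)/def2-SVP raises the barrier, counted from the reactant at its lowest located minimum, by 1.6 kcal/mol. The other two levels share a name apart from the basis set. In electronic energy in the gas phase, the change from B3LYP-D3(BJ)/def2-SVP to M06-2X/6-31G(d)//B3LYP-D3(BJ)/def2-SVP raises the barrier, counted from the reactant at its lowest located minimum, by 3.0 kcal/mol. For the remaining level, in electronic energy in the gas phase, the change from B3LYP-D3(BJ)/def2-SVP to M06-2X/6-311+G(d,p)//B3LYP-D3(BJ)/def2-SVP raises the barrier, counted from the reactant at its lowest located minimum, by 3.6 kcal/mol.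

Now the barriers themselves. For the hydrogen transfer at the level of the optimisation the calculation finds a barrier of 34.7 kcal/mol in electronic energy above the reactant at its lowest located minimum at B3LYP-D3(BJ)/def2-SVP in the gas phase. The first single point yields a barrier of 36.3 kcal/mol in electronic energy above the reactant at its lowest located minimum at B3LYP/def2-SVP//B3LYP-D3(BJ)/def2-SVP in the gas phase. Next comes a barrier of 37.7 kcal/mol in electronic energy above the reactant at its lowest located minimum at M06-2X/6-31G(d)//B3LYP-D3(BJ)/def2-SVP in the gas phase. The series closes with a barrier of 38.3 kcal/mol in electronic energy above the reactant at its lowest located minimum at M06-2X/6-311+G(d,p)//B3LYP-D3(BJ)/def2-SVP in the gas phase.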